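The groups on and next to the reacting atoms can be read directly from the drawing: `COC(=O)O[C:3]1=[CH:6][C@H:4](c2ccccc2)[N:1]=[N:9][CH2:5]1>>COC(=O)O[C:3](/[CH:6]=[CH:4]\c1ccccc1)=[CH2:5].[N:1]#[N:9]`. As drawn, from left to right, this step is a retro-Diels-Alder loss of dinitrogen from a 3,6-dihydropyridazine to a diene. The reactant, `COC(=O)O[C:3]1=[CH:6][C@H:4](c2ccccc2)[N:1]=[N:9][CH2:5]1`, is a six-membered ring of C3, C6, C4, N1, N9 and C5. The oxygen of a methyl carbonate group sits on C3, a ring carbon that carries no hydrogen, is doubly bonded to C6 and is singly bonded to C5. C4 is the one stereocentre of the ring; it carries a phenyl group and one hydrogen, and lies between C6 and N1. C5 is a methylene carbon between C3 and N9. N1 and N9 are joined by a double bond. Two bonds break, C4-N1 and C5-N9. C4-C6 rises to a double bond, and C3-C5 rises to a double bond, while C6-C3 drops to a single bond. N9-N1 rises to a triple bond. Those two nitrogen atoms make up the product `N#N`. The other product, `[CH2:5]=[C:3](/[CH:6]=[CH:4]\c1ccccc1)OC(=O)OC`, is an open-chain diene with the carbon sequence C5, C3, C6, C4: a methylene end at C5, the carbonate oxygen on C3, and the phenyl group on C4, cis to C3 across C4-C6. Nothing was optimised in a solvent model: the gas-phase geometries are kept, and the energy in such a model is computed on them as they are; each barrier stands above the reactant at its lowest located minimum; all barriers rest on electronic energies from B3LYP-D3(BJ)/def2-SVP. This step's barrier stands at 11.7 kcal/mol in a conductor-like polarizable continuum model of acetonitrile and at 12.3 kcal/mol in the SMD (solvation model based on density) continuum model of acetonitrile: a change of +0.6 kcal/mol. In the class as counted, 345 steps, the shift of the barrier has +0.7 kcal/mol as its median and +0.5 kcal/mol to +0.9 kcal/mol as the span of eight in ten; this step belongs to those counted and lies within that span. If a further step of this class is in question, add 0.7 kcal/mol to the value in the conductor-like model of acetonitrile, and the result estimates that step's barrier in the SMD model of acetonitrile, plus or minus 0.2 kcal/mol (so far does the span reach from its median); no error of a continuum model is in that margin, only the spread of the shift. This step's barrier by the rule is 11.7 kcal/mol plus 0.7 kcal/mol, which is 12.4 kcal/mol; the barrier computed in the SMD model of acetonitrile is 12.3 kcal/mol; the gap, 0.1 kcal/mol, lies inside the margin; had nothing been added, 0.6 kcal/mol would lie between the two.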